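`NC(=O)/[C:7](=[CH:5]\CCCC[CH:2]=[CH2:3])[CH:1]=[CH2:6]`

The amide group sits on C7, which is joined by a double bond to C5 and by a single bond to C1. C1 carries the methylene end C6 through a second double bond. C5 carries a chain of four methylene carbons, and that chain ends at C2, the inner carbon of the terminal alkene whose outer carbon is C3. The step as drawn is `NC(=O)/[C:7](=[CH:5]\CCCC[CH:2]=[CH2:3])[CH:1]=[CH2:6]>>NC(=O)[C:7]1=[CH:1][CH2:6][CH2:3][C@@H:2]2CCCC[C@H:5]21`. The step drawn here, read from left to right, is an intramolecular Diels-Alder reaction. Two bonds form, C5-C2 and C6-C3. C5-C7, C1-C6 and C2-C3 each drop to a single bond, and C7-C1 rises to a double bond.

The forecaster reasoned that the amide group would act as an acceptor and that the plain alkene would offer no strong donor-acceptor pairing. It expected a barrier close to that of a plain hydrocarbon pair, lowered somewhat by the tether. The forecaster expected C5-C2 to be more advanced than C6-C3 at the transition state. The four-carbon tether should hold C2 close to C5, while C3 would have to swing in to reach C6. The group on C7 should also enhance reactivity at C5. Both bonds were expected to form in one motion through a single saddle, with no intermediate. The transition state should sit roughly midway, given an unactivated alkene and a fairly exothermic closure.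

Unless something else is named, barriers are counted from the minimum at the reactant end of the path and given in electronic energy, in the gas phase, at B3LYP-D3(BJ)/def2-SVP. The bond orders are of Wiberg's kind, in the IAO basis. In the calculation, the pair to watch is C5-C2 with C6-C3, and the point at 3% of the stretch of the path in which the bonds change has an electronic energy at B3LYP-D3(BJ)/def2-SVP in the gas phase of 8.8 kcal/mol above the minimum at the reactant end of the path, with 2.70 Å for C5-C2 (bond order 0.05), 2.72 Å for C6-C3 (0.06).

Where does the transition state lie on this stretch? 44% of the stretch of the path in which the bonds change lies before the transition state. The blind forecast that the transition state would be central does not hold: judged by how far the bond changes have come at the transition state, 35% on average (under 40% early, over 60% late), the transition state is early; the per cent of the stretch says where it lies on the way, which is another measure.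

How do the two new bonds compare at the saddle point? At the transition state, C6-C3 and C5-C2 are about equally far along. Taken one at a time, C5-C2 has made half of its change by 55% of the stretch of the path in which the bonds change, and C6-C3 has made half of its change by 52% of that stretch. The blind forecast that C5-C2 would change before C6-C3 along the path stays open: the calculation does not settle it. As to the course of the path, the forecast that the path would run in one stage holds: the path has a single stage.

How high is the saddle point? The calculation gives a barrier of 24.2 kcal/mol at ωB97M-V/def2-TZVP//B3LYP-D3(BJ)/def2-SVP in the gas phase, in electronic energy, above the minimum at the reactant end of the path. Beside it stands a barrier of 19.0 kcal/mol at B3LYP-D3(BJ)/def2-SVP in the gas phase, in electronic energy, above the minimum at the reactant end of the path. The blind forecast of 24.0 kcal/mol for the barrier in electronic energy above the minimum at the reactant end of the path at B3LYP-D3(BJ)/def2-SVP in the gas phase proved 5.0 kcal/mol too high.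

Back at C5-C2 and C6-C3, the point at 77% of the stretch of the path in which the bonds change has an electronic energy at B3LYP-D3(BJ)/def2-SVP in the gas phase of 1.8 kcal/mol below the minimum at the reactant end of the path, with 1.96 Å for C5-C2 (bond order 0.78), 1.83 Å for C6-C3 (0.86). The path goes on beyond the point at 77% of that stretch: the energy there is still 37.3 kcal/mol above the minimum at the product end of the path. The calculated step has a reaction energy of -39.1 kcal/mol at B3LYP-D3(BJ)/def2-SVP in the gas phase, in electronic energy, between the minima at the two ends of the path.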